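`C[N:8]([SiH3:5])[CH:7]=[O:4]>>C/[N:8]=[CH:7]/[O:4][SiH3:5]`

`C[N:8]([SiH3:5])[C:7](c1cccc(Cl)c1)=[O:4]>>C/[N:8]=[C:7](\c1cccc(Cl)c1)[O:4][SiH3:5]`

Each of the two reactions drawn here, read from left to right, is a 1,3-shift of a silyl group from nitrogen to oxygen.

The single change between the two structures is the group on C7: a lone hydrogen atom in the hydrogen member, and in the 3-chlorophenyl member a benzene ring joined to C7 through one ring carbon, with the chlorine meta to that link. Everything else in the drawings is shared. Each reactant is an amide, a formamide in the hydrogen member and a benzamide in the 3-chlorophenyl member. N8 carries a methyl group, the silyl group through Si5, and the carbonyl carbon C7, and C7 is double-bonded to O4. In both reactions the Si5-O4 bond forms and the Si5-N8 bond breaks. N8-C7 rises to a double bond and C7-O4 drops to a single bond. The changed group sits on C7. That carbon keeps its three neighbours from start to finish, and it stands next to N8 and O4, the two atoms where the silyl group leaves and arrives. The products are silyl imidates: O4 carries the silyl group, and N8 carries the methyl group and is double-bonded to C7.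

The kind of energy and the medium stay the same throughout: electronic energy, in the gas phase; the energies at both levels rest on the geometries optimised at B3LYP-D3(BJ)/def2-SVP; for either member a barrier is the height above the reactant at its lowest located minimum; gaps of 1.0 kcal/mol or less are left uncalled.

At B3LYP/def2-SVP the barrier is 15.9 kcal/mol for the hydrogen member and 10.9 kcal/mol for the 3-chlorophenyl member: the two lie 5.0 kcal/mol apart, and the 3-chlorophenyl member has the lower barrier.

The hydrogen member's barrier stands at 16.5 kcal/mol and the 3-chlorophenyl member's at 11.9 kcal/mol at B3LYP-D3(BJ)/def2-SVP; the 3-chlorophenyl member's is the lower by 4.6 kcal/mol.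

The change from B3LYP/def2-SVP to B3LYP-D3(BJ)/def2-SVP moves the hydrogen member's barrier by +0.6 kcal/mol and the 3-chlorophenyl member's by +1.0 kcal/mol; with its sign, as the 3-chlorophenyl member's barrier less the hydrogen member's, the gap reads -5.0 kcal/mol and then -4.6 kcal/mol: a move of 0.4 kcal/mol.

With 244 pairs of 171 reactions of this class counted, barriers move by 1.0 kcal/mol in the median, gaps by 0.2 kcal/mol, each taken without its sign; in eight of ten pairs the gap moves by 0.5 kcal/mol at most; where the gap is called at B3LYP/def2-SVP, in 166 pairs, the order holds at B3LYP-D3(BJ)/def2-SVP in 157, turns in none and is too close to call in 9; the class's count takes in this pair too.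

For a further pair of this class, what the gap is at B3LYP/def2-SVP serves as the estimate at B3LYP-D3(BJ)/def2-SVP, and eight of ten stay within 0.5 kcal/mol of that; a single barrier is another matter: its median move, 1.0 kcal/mol, is at least twice the gap's, 0.2 kcal/mol; these numbers are on the change of level alone, not on how true either level is.

Worked on this pair: a move of 0.4 kcal/mol, within the allowance of 0.5 kcal/mol; and the order stands: the lower barrier is the 3-chlorophenyl member's at B3LYP/def2-SVP and at B3LYP-D3(BJ)/def2-SVP.

How often such an estimate holds was counted on some computed cases of the class; for further cases it may hold less often.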